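The reactant side holds one molecule: a nitrone whose nitrogen carries an oxide oxygen and a double-bonded methylene, and sits on a quaternary carbon that also bears a vinyl group and two methyl groups.
`C=C[C:1](C)([N+:5]([O-:9])=[CH2:8])[CH3:4]>>[OH:9][N:5]=[CH2:8].C=C[C:1](C)=[CH2:4]`
On the way to the oxime and the diene, O9-H4 forms, while C1-N5 and C4-H4 break. In the calculation where the path ends, the product molecules lie side by side in one complex.

The IAO charges on the named atoms, at B3LYP-D3(BJ)/def2-SVP, in e, each at the reactant end of the path, at the transition state and at the product end: N5 0.28, 0.04, -0.09; C1 0.12, 0.13, 0.04; C4 -0.38, -0.43, -0.32; H4 0.16, 0.26, 0.36; O9 -0.50, -0.37, -0.41; C8 -0.28, -0.22, -0.16.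

N5 is the nitrone nitrogen, drawn with a formal positive charge, tied to the quaternary carbon on one side and to the methylene on the other; the largest shift toward negative charge among the named atoms on the way to the transition state is N5's: 0.24 e. O9 is the oxide oxygen on that nitrogen, drawn with the formal negative charge, and it is the atom that picks up the methyl hydrogen; the largest shift toward positive charge among the named atoms on the way to the transition state is O9's: 0.13 e. Of the whole shift in charge on the named atoms about half lies before the transition state.

Bond by bond, the Wiberg order (IAO basis, at B3LYP-D3(BJ)/def2-SVP) at the reactant end of the path, the transition state, the product end: O9-H4 0.01, 0.42, 0.81; C1-N5 0.85, 0.24, 0.00; C4-H4 0.94, 0.45, 0.02; C8-N5 1.59, 1.79, 1.91; C1-C4 0.99, 1.36, 1.80.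

C1-N5 is the single bond that holds the nitrone group on the quaternary carbon, and O9-H4 is the new link from the oxide oxygen to a hydrogen of one methyl group; among the bonds that form or break the one furthest along at the transition state is C1-N5, which breaks, at 72% of its change in bond order; the one least far along is O9-H4, which forms, at 51%. The Wiberg orders of an atom's own changing bonds, summed at the reactant end of the path, then at the transition state, then at the product end: N5 (C1-N5 and C8-N5): 2.44, 2.03, 1.91, with a value at the transition state that is neither its lowest nor its highest by as much as 0.10.

For this transfer of H4 with release of the oxime from the carbon skeleton, the computed path shows a barrier of 34.7 kcal/mol in electronic energy above the minimum at the reactant end of the path at ωB97M-V/def2-TZVP//B3LYP-D3(BJ)/def2-SVP in the gas phase.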